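Question: for the ring opening `CC1(O)C[C:5](C)(O)[C:7]1(O)[OH:1]>>CC(O)(C[CH:5](C)O)[C:7](O)=[O:1]`, what did a blind forecast say about the barrier, the changing bonds and the place of the transition state, and what does the calculation give?

The forecaster's first thought was that a four-membered carbon ring would open while a hydroxyl hydrogen shifts to carbon. The forecaster reasoned that the four reacting atoms would have to sit in a small ring of their own at the transition state, and it reasoned that a hydrogen handed across so short a bridge would find poor orbital alignment. A transfer of this kind, tied to the cleavage of a carbon-carbon bond, was expected to be costly. Two features were expected to ease the cost. The forecaster argued that opening the small ring would release energy as the carbon-carbon bond lengthens. It reasoned also that the second hydroxyl group on the diol carbon would push electron density toward the new carbonyl group, and that the receiving carbon could take up the hydrogen with some carbanion-like character. The forecaster judged that the open-chain acid should lie below the ring compound, but it thought that the small ring of reacting atoms would force both breaking bonds to change substantially. From this the forecaster concluded that the barrier would be high, that both breaking bonds would be stretched, and that the transition state would be central.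

Now the structures as drawn. The reactant is `CC1(O)C[C:5](C)(O)[C:7]1(O)[OH:1]`, a ring of four carbon atoms in which C7 carries two hydroxyl groups and its neighbour C5 carries a methyl group and a hydroxyl group. The product is `CC(O)(C[CH:5](C)O)[C:7](O)=[O:1]`, an open chain with a carboxylic acid group at C7. Between the two pictures C5-C7 breaks, O1-H1 breaks, C5-H1 forms, and C7-O1 rises to a double bond. The reacting atoms C5, C7, O1 and H1 form a ring of four atoms at the transition state.

The geometry comes next. The saddle point shows 1.52 Å for C5-H1 and 1.26 Å for O1-H1 and 2.02 Å for C5-C7 at the transition state.

How far has each bond changed there? A word on the measure: bond orders are Wiberg bond orders in the IAO basis and charges are IAO charges, at B3LYP-D3(BJ)/def2-SVP on the data set's geometries. The calculation gives C5-H1 with a bond order of 0.22 at the transition state, O1-H1 with a bond order of 0.33 and C5-C7 with a bond order of 0.39. The carbon-oxygen bond appears as C7-O1 with a bond order of 1.09. On the shares of change: O1-H1 stands at 60% of its change in bond order, and C5-C7 stands at 58% of its change in bond order. For the new bond to carbon, C5-H1 stands at 24% of its change in bond order. Over the whole set, on average the three forming and breaking bonds stand at 47% of their change in bond order. The charges that the calculation gives are H1 with a charge of 0.35 e, O1 with a charge of -0.63 e and C7 with a charge of 0.41 e. The receiving carbon appears as C5 with a charge of 0.10 e.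

The remaining question is one of energy. On the convention: what follows is electronic energy at B3LYP-D3/TZVP in the gas phase wherever nothing else is named, with each barrier counted from the reactant as the data set optimised it on its own. The RGD1 data set reports no path followed from this saddle point at a DFT level; it assigned the saddle point to this reaction with a trained classifier; the energies, at B3LYP-D3/TZVP, are the set's own, and the bond orders and charges are ours, at B3LYP-D3(BJ)/def2-SVP on the set's geometries. For the ring opening the calculation gives a barrier of 65.3 kcal/mol in electronic energy at B3LYP-D3/TZVP in the gas phase (above the reactant as the data set optimised it on its own). Between ring compound and open-chain acid it gives a reaction energy in electronic energy at B3LYP-D3/TZVP in the gas phase (between the molecules of the two sides, each as the data set optimised it on its own) that comes to -27.4 kcal/mol. For the back reaction it gives a 92.7 kcal/mol reverse barrier in electronic energy at B3LYP-D3/TZVP in the gas phase (above the product as the data set optimised it on its own).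

The verdicts come item by item. On the oxygen-hydrogen distance: the blind forecast of 1.25 Å for O1-H1 at the transition state is 0.01 Å shorter than the calculated value and counts as a hit. On the ring bond: the forecast of 2.10 Å for C5-C7 is 0.08 Å longer than the calculated value and counts as a hit. On the place of the transition state: the blind forecast that the transition state would be central holds: this is a central transition state. On the barrier: the blind forecast of 52.0 kcal/mol for the barrier in electronic energy at B3LYP-D3/TZVP in the gas phase (above the reactant as the data set optimised it on its own) lies 13.3 kcal/mol under the calculated value.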